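`C[N+:5](C)(C)[N-:3][C:9](=[O:8])[c:2]1cccc(Cl)c1`

Three methyl groups sit on N5, which bears a formal positive charge. N5 is bonded to N3, which bears a formal negative charge, and the other neighbour of N3 is the carbonyl carbon C9. C9 carries O8 and the ring carbon C2 of a benzene ring, and a chlorine atom stands on that ring meta to C2. The step as drawn is `C[N+:5](C)(C)[N-:3][C:9](=[O:8])[c:2]1cccc(Cl)c1>>C[N:5](C)C.Clc1ccc[c:2]([N:3]=[C:9]=[O:8])c1`. As drawn, from left to right, this step is a Curtius-type rearrangement of an N-acyl aminimide, the carbon group passing from the acyl carbon to nitrogen as the tertiary amine leaves. The left side is one molecule, with its two opposite formal charges on neighbouring nitrogen atoms. The right side has two molecules, neither with a formal charge. One is trimethylamine, in which N5 is bonded to three methyl groups. The other is an aryl isocyanate, in which N3 stands between C2 and C9, and C9 has N3 and O8 as its two partners. The new bond on the product side is C2-N3, which joins ring carbon to nitrogen. Two bonds are gone: C2-C9, between the ring and the carbonyl carbon, and N3-N5, between the two nitrogen atoms. C9-N3, drawn single on the left, rises to a double bond on the right. Each reaction energy is taken between the separate, relaxed molecules of the two sides; both levels are run on one set of geometries, from B3LYP-D3(BJ)/def2-SVP; the energies are electronic, in the gas phase. This step's reaction energy is -25.1 kcal/mol at B3LYP/def2-SVP and -17.4 kcal/mol at B3LYP-D3(BJ)/def2-SVP; that is a shift of +7.7 kcal/mol. Within the class, over 33 counted steps, the median shift is +7.6 kcal/mol, with eight of ten between +7.3 kcal/mol and +8.0 kcal/mol; this step, one of those counted, lies inside that span. As to a further step of the class, add 7.6 kcal/mol to the value at B3LYP/def2-SVP, and the result estimates that step's reaction energy at B3LYP-D3(BJ)/def2-SVP, allowing 0.4 kcal/mol, as far as that span reaches from the median; such a margin covers the move from one level to the other and says nothing of the error left at the second. This step by the rule: -25.1 kcal/mol plus 7.6 kcal/mol comes to -17.5 kcal/mol, where B3LYP-D3(BJ)/def2-SVP gives -17.4 kcal/mol; the difference, 0.1 kcal/mol, is inside the margin; taken over unchanged, the value at B3LYP/def2-SVP would lie 7.7 kcal/mol from the one at B3LYP-D3(BJ)/def2-SVP.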